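How high is the barrier when a ruthenium hydride hands its hydrogen to a ketone carried on a thione-bearing ring? The drawing sets out the step: `COc1cccc2cc([C:6](C)=[O:2])c(=S)oc12.[RuH:3]<-1<-2<-3<-4<-5<-6(<-[cH]7[cH]6[c]5(C(C)C)[cH]4[cH]3[c]72C)[N](S(=O)(C)=O)CC[NH2:1]1>>COc1cccc2cc([C@H:6](C)[OH:2])c(=S)oc12.[Ru:3]1<-2<-3<-4<-5<-6([N](CC[NH:1]1)S(=O)(C)=O)<-[c]1([cH]6[cH]5[c]2([cH]4[cH]31)C(C)C)C`. What happens here is the reduction of a carbonyl group by a ruthenium hydride and the amine bound beside it. The ketone carbon C6 carries a methyl group and O2, and it sits on a ring bearing a thione and a ring oxygen, fused to a benzene ring with a methoxy group. The origin of the coordinates and energies is a neural network potential, OrbMol v2. In the starting complex Ru3 bears cymene and a mesylated ethylenediamine. Ru3 also carries H3, and the amine nitrogen N1 carries H1, while the mesyl group sits on the other nitrogen. As the drawing has it, C6-H3 and O2-H1 form while Ru3-H3 and N1-H1 break.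

The forecaster saw the structures, the type of step, the method and a remark on the start, and no number. The forecaster judged that the mesyl group made the N1-H1 proton acidic and a good donor to O2, while leaving the hydride on Ru3 a little less ready to leave, and that the electron-rich cymene partly offset this. It reasoned that C6, on a strongly electron-poor ring with a thione and a lactone-like oxygen, was a very good hydride acceptor, and it expected the aromatic ring on C6 to add a stabilising contact with the cymene at the transition state. It counted no entropy or association cost, the start being already a hydrogen-bonded minimum, and on these grounds it expected a low barrier. It pictured a concerted but uneven transfer, with H3 moving first and H1 staying largely on N1 until after the saddle point, the proton then following downhill. With an activated carbonyl, it placed the saddle point early to middling, with C6-H3 still long and Ru3-H3 only modestly stretched. It weighed the cost of the unsaturated metal in the product against the gain of an alcohol able to hydrogen-bond to the amide or thione, and it committed to slight exothermicity.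

The end of the drawing is a secondary alcohol on the same ring system, and Ru3 keeps the cymene and both nitrogens. OrbMol v2 imitates ωB97M-V/def2-TZVPD; a small network trained at that level on like steps corrected its electronic energies. The two drawn molecules form a single complex at the start and at the end. Gas-phase electronic energy is meant, counted from the first minimum. The answer is a 15.7 kcal/mol barrier. The barrier is counted from a single conformer and arrangement of the partners, and a lower one is not ruled out. The step ends 1.1 kcal/mol above its start, leaving 14.6 kcal/mol for the reverse step. The electronic energies hold no zero-point energy, and a hydrogen moves in this step. This is one step of the cycle, from a complex treated as already formed. At the saddle point the hydride lies nearer to carbon than to the metal but still bridges both, and the proton is on the move. C6-H3 reads 1.22 Å at the top of the barrier, and Ru3-H3 is 1.96 Å at the top of the barrier. At the top of the barrier O2-H1 comes to 1.33 Å, and N1-H1 reads 1.17 Å at the top of the barrier. The angle Ru3-H3-C6 is 150° at the top of the barrier, and the angle N1-H1-O2 is 166° at the top of the barrier. O2-C6 stands at 1.33 Å at the top of the barrier, and at the top of the barrier Ru3-N1 reads 2.09 Å. In the arrangement computed, the aromatic ring on C6 faces the ring ligand of Ru3. No bond lengths are given for the start and the end, as too few were checked. The path runs through to the alcohol, and it is less sure that no ion pair, with the hydride alone moved, lies on the way behind a saddle point of its own.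

The forecast can now be set beside these results, first on the energies and then on the saddle point geometry. The guess for the barrier, 7.0 kcal/mol, turned out 8.7 kcal/mol too low, and on end minus start the forecaster said -3.0 kcal/mol, which is 4.1 kcal/mol too low. On C6-H3 at the transition state the forecaster gave 1.55 Å, which is 0.33 Å too long, and the guess of 1.74 Å for Ru3-H3 at the saddle point ended up 0.22 Å too short.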